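Question: for the exo cycloaddition of `C=CC(=C)Cl` with `C=CC(=O)OCC#N`, in which the ester carbonyl is s-cis to the reacting double bond beside it, how high is the barrier, and on what does the quoted value depend?

Start from the structures as drawn. In the diene `Cl[C:9]([CH:2]=[CH2:1])=[CH2:4]` the chlorine sits on C9, an inner carbon, and C1 and C4 are unsubstituted methylene ends. In the dienophile `N#CCOC(=O)[CH:3]=[CH2:7]` the cyanomethyl ester group sits on C3, and C7 is a plain methylene end. Two bonds form, C1-C7 and C4-C3, so a six-membered carbon ring closes in `N#CCOC(=O)[C@@H:3]1[CH2:7][CH2:1][CH:2]=[C:9](Cl)[CH2:4]1`. C1-C2, C4-C9 and C3-C7 drop to single bonds, and C2-C9 rises to a double bond, which keeps the chlorine on C9.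

The forecaster reasoned that the ester should activate the dienophile only mildly and that the chlorine should do the same for the diene. It therefore expected the kind of barrier that uncatalysed additions of acrylates to simple dienes would give. For the reaction energy the forecaster argued that two pi bonds would be traded for two sigma bonds in an unstrained ring, so that the step should release much energy.

Now the convention: barriers are counted from the separated molecules; unless something else is named they are given in electronic energy, in the gas phase, at ωB97M-V/def2-TZVP//B3LYP-D3(BJ)/def2-SVP. For this saddle point the calculation gives a 16.0 kcal/mol barrier in electronic energy above the separated molecules at ωB97M-V/def2-TZVP//B3LYP-D3(BJ)/def2-SVP in the gas phase. On the height of the climb, the blind forecast of 20.0 kcal/mol for the barrier in electronic energy above the separated molecules at ωB97M-V/def2-TZVP//B3LYP-D3(BJ)/def2-SVP in the gas phase came out 4.0 kcal/mol too high. The product side lies at a reaction energy of -47.9 kcal/mol in electronic energy between the separate, relaxed molecules of the two sides at ωB97M-V/def2-TZVP//B3LYP-D3(BJ)/def2-SVP in the gas phase. The blind forecast of -41.0 kcal/mol for the reaction energy in electronic energy between the separate, relaxed molecules of the two sides at ωB97M-V/def2-TZVP//B3LYP-D3(BJ)/def2-SVP in the gas phase came out 6.9 kcal/mol too high.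

The starting point of the count comes next. With the other zero the same saddle point has a 20.3 kcal/mol barrier in electronic energy above the complex of the two partners at ωB97M-V/def2-TZVP//B3LYP-D3(BJ)/def2-SVP in the gas phase.

Then the level of theory, on unchanged geometries: on the geometries optimised at B3LYP-D3(BJ)/def2-SVP, the saddle point's and those of the minima on both sides, the barrier in electronic energy above the separated molecules in the gas phase comes to 9.5 kcal/mol at B3LYP-D3(BJ)/def2-SVP, 8.2 kcal/mol at B3LYP-D3(BJ)/6-31G(d), 12.7 kcal/mol at B3LYP-D3(BJ)/def2-TZVP and 16.0 kcal/mol at ωB97M-V/def2-TZVP. Against the geometry's own level, in electronic energy in the gas phase, the change from B3LYP-D3(BJ)/def2-SVP to B3LYP-D3(BJ)/6-31G(d)//B3LYP-D3(BJ)/def2-SVP lowers the barrier, counted from the separated molecules, by 1.3 kcal/mol. With the other basis, in electronic energy in the gas phase, the change from B3LYP-D3(BJ)/def2-SVP to B3LYP-D3(BJ)/def2-TZVP//B3LYP-D3(BJ)/def2-SVP raises the barrier, counted from the separated molecules, by 3.2 kcal/mol.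

The medium is varied with continuum models. For acetonitrile, going from the gas phase to the SMD (solvation model based on density) continuum model of acetonitrile at B3LYP-D3(BJ)/def2-SVP, in electronic energy, moves the barrier, counted from the separated molecules, by 0.0 kcal/mol, which counts as about the same. For toluene, going from the gas phase to the SMD (solvation model based on density) continuum model of toluene at B3LYP-D3(BJ)/def2-SVP, in electronic energy, moves the barrier, counted from the separated molecules, by 0.1 kcal/mol, which counts as about the same.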